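`CC(C)(C)/[CH:4]=[CH:7]/[CH2:2][Si:3](F)(F)F>>CC(C)(C)[C@H:4]([CH:7]=[CH2:2])[Si:3](F)(F)F`

`FC(F)(F)c1cccc(/[CH:4]=[CH:7]/[CH2:2][Si:3](F)(F)F)c1>>FC(F)(F)c1cccc([C@@H:4]([CH:7]=[CH2:2])[Si:3](F)(F)F)c1`

Each of the two reactions drawn here, read from left to right, is a 1,3-silyl shift of an allylsilane.

The single change between the two structures is the group on C4: the tert-butyl member carries a tert-butyl group on that atom, and the 3-(trifluoromethyl)phenyl member carries a benzene ring with a trifluoromethyl group in the meta position to the ring carbon bonded to C4. Everything else in the two reactants is the same. Each has an open-chain allylsilane unit with a trans carbon-carbon double bond between C4 and C7. C7 bears one hydrogen and is bonded to the methylene carbon C2. C2 in turn bears the silicon atom Si3, which carries three fluorine atoms. The same bonds change in both reactions. The Si3-C4 bond forms and the Si3-C2 bond breaks. C2-C7 rises to a double bond, and C7-C4 drops to a single bond. The varied group therefore stands directly on a reacting atom: C4 is the carbon that gains the bond to silicon, while the link between C4 and the group itself is drawn alike on both sides. Each product is again an allylsilane, now with the trifluorosilyl group on C4. C4 also bears one hydrogen, the varied group and a vinyl group made up of C7 and the terminal methylene carbon C2. It is drawn as a stereocentre with a defined configuration.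

Each structure is optimised at B3LYP-D3(BJ)/def2-SVP, and the harmonic frequencies are computed on it at the same level; a barrier means, for both members, the height above the reactant at its lowest located minimum; no lower barrier is named where the two lie within 1.0 kcal/mol; every barrier below is computed at B3LYP-D3(BJ)/def2-SVP in the gas phase; a free energy here means 298.15 K and an ideal gas at 1 atm for every molecule. In electronic energy one finds a barrier of 45.8 kcal/mol for the tert-butyl member and of 47.1 kcal/mol for the 3-(trifluoromethyl)phenyl member; between the two lies a gap of 1.3 kcal/mol, the tert-butyl member being the lower. The tert-butyl member comes to a barrier of 47.7 kcal/mol in free energy, the 3-(trifluoromethyl)phenyl member to one of 48.7 kcal/mol: the two lie 1.0 kcal/mol apart, too close to call. With the change of the kind of energy the tert-butyl member's barrier moves by +1.9 kcal/mol and the 3-(trifluoromethyl)phenyl member's by +1.6 kcal/mol: the gap (the 3-(trifluoromethyl)phenyl member's barrier less the tert-butyl member's) goes from +1.3 kcal/mol to +1.0 kcal/mol and so moves by 0.3 kcal/mol. For the 257 pairs counted in this class, which 198 reactions make up, a barrier's move has a median size of 0.4 kcal/mol, a gap's move one of 0.3 kcal/mol, and eight of ten gaps move by no more than 0.6 kcal/mol; counted over the 166 pairs whose gap is called in electronic energy: the same order in free energy in 153, the other order in none, too close to call in 13; the count takes in this pair too. Where a further pair of the class comes in, the estimate of the gap in free energy is the gap in electronic energy, to within 0.6 kcal/mol in eight cases of ten; a single barrier moves further, though by less than twice as much: 0.4 kcal/mol in the median against 0.3 kcal/mol; the 0.6 kcal/mol comes from the spread of the gaps' moves and says nothing of the error of the harmonic treatment. This pair's gap moves by 0.3 kcal/mol, within the allowance of 0.6 kcal/mol; the order of the two is called in electronic energy and too close to call in free energy.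

How often such an estimate holds was counted on some computed cases of the class; for further cases it may hold less often.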